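Take the ring of five reacting atoms at the saddle point of this reaction: `N#CC[N:1]=[N+:2]=[N-:9].c1csc([C:6]#[CH:5])c1>>N#CC[n:1]1[n:2][n:9][cH:5][c:6]1-c1cccs1`. Three of those atoms come from the azide `N#CC[N:1]=[N+:2]=[N-:9]` and two from the alkyne `[CH:5]#[C:6]c1cccs1`. Which three? N1, N2 and N9, the azide chain, drawn with two double bonds in a row, a formal plus charge on the central N2 and a formal minus charge on the terminal N9. N1 is the end that carries the methylene group, and that methylene group carries the cyano group. Which two? C5 and C6, joined by the triple bond. C5 is the terminal carbon and holds the hydrogen; C6 is bonded to the thiophene ring, at the carbon next to sulfur.

Now read the product, `N#CC[n:1]1[n:2][n:9][cH:5][c:6]1-c1cccs1`, and ask what is joined to what. N1 is bonded to C6, so N1-C6 forms. N9 is bonded to C5, so N9-C5 forms. Those are the two new bonds, and both belong to this same step. What happens to the rest of the chain? N1-N2 and N2-N9 are drawn as double bonds in the azide and as ring bonds of a triazole in the product, and C6-C5 goes from a triple bond to a ring bond of that triazole. Where do the substituents end up? The methylene group with its cyano group stays on N1, the thiophene ring stays on C6, and C5 keeps its hydrogen, with N9 as its neighbour in the triazole. So how high is the barrier to this step?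

No structure was relaxed in a solvent: each number there rests on single points at the gas-phase geometries and is set against the gas phase; energies are electronic, at B3LYP-D3(BJ)/def2-SVP, the barrier counted from the complex of the two partners; 0.5 kcal/mol or less counts as about the same. For this saddle point the calculation gives a barrier of 19.5 kcal/mol in the gas phase. With the conductor-like model, acetonitrile raises the barrier by 0.6 kcal/mol; toluene raises it by 0.3 kcal/mol: the second counts as about the same as in the gas phase. The thiophene ring and the cyano group stand outside the ring of reacting atoms at that saddle point. With SMD, acetonitrile leaves the barrier unchanged to the tenth of a kcal/mol; toluene lowers it by 0.6 kcal/mol: the first counts as about the same as in the gas phase. For toluene SMD leaves the barrier 0.9 kcal/mol below the conductor-like model's, the larger of the two gaps between the models. Charges are IAO charges. The labelled atoms are N1, N2 and N9 of the azide chain and C5 and C6 of the alkyne, and at them N1-C6 and N9-C5 form while N1-N2, N2-N9 and C6-C5 change their bond orders. At the transition state the labelled atoms bear 0.25 e less charge, signs aside, than at the reactant end of the path. Take 100 steps computed alike whose labelled atoms bear over 0.10 e less charge, signs aside, at the transition state: acetonitrile in the conductor-like model lowers the barrier in 31 of them, leaves it about the same in 36 and raises it in 33; this step is among the 33 with the higher barrier; in SMD acetonitrile leaves this step's barrier about the same.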